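The bonds to be made and broken are read from the step as drawn: `C[CH:7]=[N+:1]=[N-:6].CN(C)[CH:8]=[CH2:3]>>CN(C)[C@@H:8]1[C@H:7](C)[N:1]=[N:6][CH2:3]1`. As drawn, from left to right, this step is a 1,3-dipolar cycloaddition of a diazo compound to an alkene. C7-C8 and N6-C3 are the two new bonds on the product side. C7-N1 drops to a single bond, and C8-C3 drops to a single bond. No connection between atoms is gone. On the left, `C[CH:7]=[N+:1]=[N-:6]` is diazoethane: C7 bears a methyl group and one hydrogen and is doubly bonded to N1, which carries the formal positive charge, while the terminal N6 carries the formal negative charge. Its partner `[CH2:3]=[CH:8]N(C)C` is an alkene with a dimethylamino group and one hydrogen on C8 and a methylene end at C3. On the right, `C[C@@H:7]1[N:1]=[N:6][CH2:3][C@@H:8]1N(C)C` is a neutral five-membered ring running C7, N1, N6, C3, C8, with a double bond between N1 and N6. C7 and C8 are drawn as stereocentres, bearing the methyl and the dimethylamino group. One set of geometries, optimised at B3LYP-D3(BJ)/def2-SVP, serves both levels; each reaction energy is taken between the separate, relaxed molecules of the two sides; electronic energies in the gas phase are used throughout. This step's reaction energy is -30.6 kcal/mol at M06-2X/def2-TZVP and -34.3 kcal/mol at ωB97M-V/def2-TZVP: a shift of -3.7 kcal/mol. In this class, with 719 steps counted, the median shift is -4.3 kcal/mol and eight of ten fall between -4.9 kcal/mol and -3.6 kcal/mol; among those counted, this step lies inside that span. For a further step of this class, the reaction energy at ωB97M-V/def2-TZVP is estimated as the one at M06-2X/def2-TZVP less 4.3 kcal/mol, give or take 0.7 kcal/mol, that span's farthest reach from its median; the margin tells how well the one level can stand in for the other in this class, not how accurate either is. Applied to this step, the rule turns -30.6 kcal/mol into -34.9 kcal/mol (less 4.3 kcal/mol); the calculation at ωB97M-V/def2-TZVP has -34.3 kcal/mol, a gap of 0.6 kcal/mol, inside the margin.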